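In `C[C:5]#[N+:8][O-:1]` a methyl group sits on C5, and C5 is joined by a triple bond to N8, the atom with the positive formal charge; N8 carries O1, the atom with the negative formal charge. In `O=[N+]([O-])c1ccc([N:7]=[C:9]=O)cc1` a benzene ring sits on N7, with a nitro group para to that nitrogen, and N7 is doubly bonded to C9, which also carries a doubly bonded oxygen. The step as drawn is `C[C:5]#[N+:8][O-:1].O=[N+]([O-])c1ccc([N:7]=[C:9]=O)cc1>>C[c:5]1[n:8][o:1][c:9](=O)[n:7]1-c1ccc([N+](=O)[O-])cc1`. The step drawn here, read from left to right, is a 1,3-dipolar cycloaddition of a nitrile oxide to an isocyanate. Two new bonds link the partners: C5-N7 forms at the carbon that bears the methyl group, and O1-C9 forms at the central carbon of the isocyanate. N7-C9 drops to a single bond, and C5-N8 drops to a double bond. The product holds a five-membered ring made of C5, N8, O1, C9 and N7, with the methyl group on C5, the aryl group on N7 and a carbonyl oxygen on C9.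

The saddle point and the minima on both sides were optimised at B3LYP-D3(BJ)/def2-SVP in gas phase; every other level named below is a single point on those geometries. At the saddle point the reacting atoms form a ring of five atoms. How high is the barrier to reach it, how far does that number differ from level to level, and what does each level give for the reaction energy?

What follows is electronic energy at B3LYP-D3(BJ)/def2-SVP in the gas phase, with each barrier counted from the separated molecules, wherever nothing else is named. The calculation gives a 17.4 kcal/mol barrier above the separated molecules, in electronic energy at B3LYP-D3(BJ)/def2-SVP in the gas phase. The first single point brings a 19.6 kcal/mol barrier above the separated molecules, in electronic energy at B3LYP-D3(BJ)/def2-TZVP//B3LYP-D3(BJ)/def2-SVP in the gas phase. A second one yields a 19.8 kcal/mol barrier above the separated molecules, in electronic energy at ωB97X-D/def2-SVP//B3LYP-D3(BJ)/def2-SVP in the gas phase. The third single point has a 20.6 kcal/mol barrier above the separated molecules, in electronic energy at ωB97X-D/6-311+G(d,p)//B3LYP-D3(BJ)/def2-SVP in the gas phase. The fourth and last comes out with a 17.9 kcal/mol barrier above the separated molecules, in electronic energy at ωB97M-V/def2-TZVP//B3LYP-D3(BJ)/def2-SVP in the gas phase.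

Now the two sides of the step, taken in the same sequence of levels. The geometry's own level has a reaction energy that comes to -48.0 kcal/mol between the separate, relaxed molecules of the two sides, in electronic energy at B3LYP-D3(BJ)/def2-SVP in the gas phase. The first single point brings a reaction energy that comes to -43.4 kcal/mol between the separate, relaxed molecules of the two sides, in electronic energy at B3LYP-D3(BJ)/def2-TZVP//B3LYP-D3(BJ)/def2-SVP in the gas phase. The second yields a reaction energy that comes to -54.2 kcal/mol between the separate, relaxed molecules of the two sides, in electronic energy at ωB97X-D/def2-SVP//B3LYP-D3(BJ)/def2-SVP in the gas phase. From the third comes a reaction energy that comes to -50.4 kcal/mol between the separate, relaxed molecules of the two sides, in electronic energy at ωB97X-D/6-311+G(d,p)//B3LYP-D3(BJ)/def2-SVP in the gas phase. The fourth has a reaction energy that comes to -54.9 kcal/mol between the separate, relaxed molecules of the two sides, in electronic energy at ωB97M-V/def2-TZVP//B3LYP-D3(BJ)/def2-SVP in the gas phase.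

How far does the barrier at each single point stand from the one at the level of the geometry? With B3LYP-D3(BJ)/def2-SVP as the reference, B3LYP-D3(BJ)/def2-TZVP//B3LYP-D3(BJ)/def2-SVP gives a barrier, counted from the separated molecules, that is 2.2 kcal/mol higher, in electronic energy in the gas phase. For the second single point, with B3LYP-D3(BJ)/def2-SVP as the reference, ωB97X-D/def2-SVP//B3LYP-D3(BJ)/def2-SVP gives a barrier, counted from the separated molecules, that is 2.4 kcal/mol higher, in electronic energy in the gas phase. For the third, with B3LYP-D3(BJ)/def2-SVP as the reference, ωB97X-D/6-311+G(d,p)//B3LYP-D3(BJ)/def2-SVP gives a barrier, counted from the separated molecules, that is 3.2 kcal/mol higher, in electronic energy in the gas phase. For the fourth, with B3LYP-D3(BJ)/def2-SVP as the reference, ωB97M-V/def2-TZVP//B3LYP-D3(BJ)/def2-SVP moves the barrier, counted from the separated molecules, by no more than 0.5 kcal/mol, in electronic energy in the gas phase: the two values count as about the same.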